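Student: Which number is "the barrier" of this step, when one saddle point can be quoted in so many ways?

Tutor: Let us begin with the drawing and take it slowly: `FC(F)(F)/[C:1](=[CH:6]/[C:5](c1ccc(Br)cc1)=[O:9])[O:3][SiH3:7]>>FC(F)(F)[C:1](/[CH:6]=[C:5](/c1ccc(Br)cc1)[O:9][SiH3:7])=[O:3]`. On the left, the silyl group sits on O3, and O3 sits on C1. C1 also carries the trifluoromethyl group and is double-bonded to C6. C6 leads on to C5, which carries the bromophenyl ring and the carbonyl oxygen O9. On the right, the silyl group sits on O9, and C1 carries the carbonyl oxygen O3 beside its trifluoromethyl group. So O9-Si7 forms and O3-Si7 breaks. In the same step, C5-C6 rises to a double bond and C1-O3 rises to a double bond, while O9-C5 drops to a single bond and C6-C1 drops to a single bond.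

The step drawn here, read from left to right, is a 1,5-shift of a silyl group between the two oxygens of a silyl enol ether of a 1,3-dicarbonyl compound.

The forecaster pictured silicon bound to both oxygens at the saddle point. It reasoned that silicon expands its coordination readily and that the smallest silyl group would pay no penalty for this. The forecaster expected an ordinary low barrier. The forecaster thought that the aryl ring would reward the new enol ether with conjugation. It judged that a carbonyl next to the trifluoromethyl group would cost more. The forecaster concluded that the reaction would be slightly uphill.

Before any figure, we fix our terms: unless something else is named, an energy here is an electronic energy at ωB97M-V/def2-TZVP on geometries from B3LYP-D3(BJ)/def2-SVP in the gas phase, and a barrier is counted from the reactant at its lowest located minimum. For this saddle point the calculation arrives at a barrier in electronic energy above the reactant at its lowest located minimum at ωB97M-V/def2-TZVP//B3LYP-D3(BJ)/def2-SVP in the gas phase that comes to 6.7 kcal/mol. The blind forecast of 16.0 kcal/mol for the barrier in electronic energy above the reactant at its lowest located minimum at ωB97M-V/def2-TZVP//B3LYP-D3(BJ)/def2-SVP in the gas phase lies 9.3 kcal/mol over the calculated value.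

Now let us walk through the kinds of energy. Zero-point energy brings us to a barrier in electronic energy with zero-point energy above the reactant at its lowest located minimum at ωB97M-V/def2-TZVP//B3LYP-D3(BJ)/def2-SVP in the gas phase that comes to 6.5 kcal/mol. The next kind gives a barrier in enthalpy above the reactant at its lowest located minimum at ωB97M-V/def2-TZVP//B3LYP-D3(BJ)/def2-SVP in the gas phase that comes to 6.0 kcal/mol. Free energy in the harmonic treatment comes to hand as a barrier in free energy (harmonic, 1 atm) above the reactant at its lowest located minimum at ωB97M-V/def2-TZVP//B3LYP-D3(BJ)/def2-SVP in the gas phase that comes to 7.7 kcal/mol. The other standard state gives a barrier in free energy (harmonic, 1 M) above the reactant at its lowest located minimum at ωB97M-V/def2-TZVP//B3LYP-D3(BJ)/def2-SVP in the gas phase that comes to 7.7 kcal/mol.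

The treatment of low modes after Grimme lets each vibration's entropy lie between that of a harmonic oscillator and that of a free rotor, closer to the rotor the softer the vibration, while zero-point energy and enthalpy stay harmonic. That treatment offers a barrier in free energy (low modes after Grimme, 1 atm) above the reactant at its lowest located minimum at ωB97M-V/def2-TZVP//B3LYP-D3(BJ)/def2-SVP in the gas phase that comes to 7.2 kcal/mol. Its companion for the other standard state is a barrier in free energy (low modes after Grimme, 1 M) above the reactant at its lowest located minimum at ωB97M-V/def2-TZVP//B3LYP-D3(BJ)/def2-SVP in the gas phase that comes to 7.2 kcal/mol.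

You should also ask where the count starts. The end of the path offers a starting point of its own, and from there we have a barrier in electronic energy above the minimum at the reactant end of the path at ωB97M-V/def2-TZVP//B3LYP-D3(BJ)/def2-SVP in the gas phase that comes to 6.6 kcal/mol.

Finally, consider where the step leads. The step ends in a 1.3 kcal/mol reaction energy in electronic energy between the minima at the two ends of the path at ωB97M-V/def2-TZVP//B3LYP-D3(BJ)/def2-SVP in the gas phase. The calculation also reports a 0.8 kcal/mol reaction energy in electronic energy between the minima at the two ends of the path at B3LYP-D3(BJ)/def2-SVP in the gas phase. The two sides show a 0.9 kcal/mol reaction energy in electronic energy between the separate, relaxed molecules of the two sides at ωB97M-V/def2-TZVP//B3LYP-D3(BJ)/def2-SVP in the gas phase. The blind forecast of 2.0 kcal/mol for the reaction energy in electronic energy between the separate, relaxed molecules of the two sides at ωB97M-V/def2-TZVP//B3LYP-D3(BJ)/def2-SVP in the gas phase lies 1.1 kcal/mol over the calculated value and counts as a hit.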